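`CC(C)[N+:7]([BH3-:4])=[C:1](C)C`

H4-C1 has to form and B4-H4 has to break in `CC(C)[N+:7]([BH3-:4])=[C:1](C)C>>CC(C)[N:7]([BH2:4])[CH:1](C)C`. Reading the left side: B4 holds three hydrogens and a formal minus charge, N7 holds a formal plus charge and an isopropyl group, and C1 carries two methyl groups and a double bond to N7. On the right side the former H4 sits on C1, and C1-N7 drops to a single bond. C1 with its two methyl groups and the former H4 now makes a second isopropyl group on N7, B4 keeps two hydrogens, and both formal charges are gone.

The step drawn here, read from left to right, is a hydride shift from boron to carbon in the Lewis adduct of a borane and an imine. The step starts from the Lewis adduct of the borane and the imine, and the B-N bond stays; this calculation treats that adduct alone, in the gas phase.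

The saddle point and the minima on both sides were optimised at B3LYP-D3(BJ)/def2-SVP, in the gas phase, and every other level in these notes is a single point on those structures. Questions to keep in front of me: how high is the barrier at each level, what is the reaction energy at each, and how far does each level sit from the level of the structures?

Unless something else is named, an energy here is an electronic energy at B3LYP-D3(BJ)/def2-SVP in the gas phase, and a barrier is counted from the reactant at its lowest located minimum. Starting at home, the calculation gives a 27.0 kcal/mol barrier in electronic energy above the reactant at its lowest located minimum at B3LYP-D3(BJ)/def2-SVP in the gas phase. Going on to the product, there is a reaction energy of -23.5 kcal/mol in electronic energy between the separate, relaxed molecules of the two sides at B3LYP-D3(BJ)/def2-SVP in the gas phase.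

Now the same structures with the dispersion term taken away. That leaves a 27.0 kcal/mol barrier in electronic energy above the reactant at its lowest located minimum at B3LYP/def2-SVP//B3LYP-D3(BJ)/def2-SVP in the gas phase. Beside it stands a reaction energy of -23.4 kcal/mol in electronic energy between the separate, relaxed molecules of the two sides at B3LYP/def2-SVP//B3LYP-D3(BJ)/def2-SVP in the gas phase. At B3LYP-D3(BJ)/def2-SVP, in electronic energy, the D3(BJ) dispersion term moves the barrier, counted from the reactant at its lowest located minimum, by 0.0 kcal/mol, which counts as about the same.

Next comes a change of basis set alone, with the dispersion term back in. This swap yields a 26.7 kcal/mol barrier in electronic energy above the reactant at its lowest located minimum at B3LYP-D3(BJ)/6-31G(d)//B3LYP-D3(BJ)/def2-SVP in the gas phase. For the whole step I note a reaction energy of -22.9 kcal/mol in electronic energy between the separate, relaxed molecules of the two sides at B3LYP-D3(BJ)/6-31G(d)//B3LYP-D3(BJ)/def2-SVP in the gas phase. Set against B3LYP-D3(BJ)/def2-SVP, B3LYP-D3(BJ)/6-31G(d)//B3LYP-D3(BJ)/def2-SVP moves the barrier, counted from the reactant at its lowest located minimum, by 0.3 kcal/mol, which counts as about the same, both in electronic energy in the gas phase.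

Keeping that basis set, I move to another functional. The single point there comes out as a 25.5 kcal/mol barrier in electronic energy above the reactant at its lowest located minimum at M06-2X/6-31G(d)//B3LYP-D3(BJ)/def2-SVP in the gas phase. Its partner for the whole step is a reaction energy of -24.8 kcal/mol in electronic energy between the separate, relaxed molecules of the two sides at M06-2X/6-31G(d)//B3LYP-D3(BJ)/def2-SVP in the gas phase. Set against B3LYP-D3(BJ)/def2-SVP, M06-2X/6-31G(d)//B3LYP-D3(BJ)/def2-SVP lowers the barrier, counted from the reactant at its lowest located minimum, by 1.5 kcal/mol, both in electronic energy in the gas phase.

Two levels remain, each with a functional and a basis set of its own. One of them brings a 25.3 kcal/mol barrier in electronic energy above the reactant at its lowest located minimum at ωB97X-D/6-311+G(d,p)//B3LYP-D3(BJ)/def2-SVP in the gas phase. With it belongs a reaction energy of -25.2 kcal/mol in electronic energy between the separate, relaxed molecules of the two sides at ωB97X-D/6-311+G(d,p)//B3LYP-D3(BJ)/def2-SVP in the gas phase. Set against B3LYP-D3(BJ)/def2-SVP, ωB97X-D/6-311+G(d,p)//B3LYP-D3(BJ)/def2-SVP lowers the barrier, counted from the reactant at its lowest located minimum, by 1.7 kcal/mol, both in electronic energy in the gas phase.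

The last single point brings a 24.8 kcal/mol barrier in electronic energy above the reactant at its lowest located minimum at ωB97M-V/def2-TZVP//B3LYP-D3(BJ)/def2-SVP in the gas phase. Its entry for the whole step is a reaction energy of -23.7 kcal/mol in electronic energy between the separate, relaxed molecules of the two sides at ωB97M-V/def2-TZVP//B3LYP-D3(BJ)/def2-SVP in the gas phase. Set against B3LYP-D3(BJ)/def2-SVP, ωB97M-V/def2-TZVP//B3LYP-D3(BJ)/def2-SVP lowers the barrier, counted from the reactant at its lowest located minimum, by 2.2 kcal/mol, both in electronic energy in the gas phase.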